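Question: how far along its path does the saddle point of this step lie, and where does that place the step among the others of its class?

In the reaction as drawn, `FC(F)(F)c1cccc[c:2]1[N+:7]#[C-:6]>>FC(F)(F)c1cccc[c:2]1[C:6]#[N:7]`, three atoms are labelled: C2, N7 and C6. C2 is a carbon of the benzene ring. On the left it carries N7, and one ring carbon next to it carries a trifluoromethyl group, while the other ring carbon next to it carries a hydrogen. N7 has a formal positive charge and C6 a formal negative charge, and a triple bond joins the two. C6 is the terminal atom of the group and bears no substituent.

The step drawn here, read from left to right, is a rearrangement of an isocyanide to a nitrile.

The benzene ring has six carbons, and it appears unchanged on both sides of the arrow, with the trifluoromethyl group in the same place. The two molecules are isomers: they hold the same atoms, connected differently. Two bonds change, one forming and one breaking. C2-C6 forms: the ring carbon becomes bonded to the atom that was terminal on the left. C2-N7 breaks: the ring carbon is parted from the atom that held the group on the ring. Both changes take place at C2, in the same step. C6 and N7 stay bonded to each other, with a triple bond drawn on both sides. The group has therefore turned end for end on the ring carbon: on the right, C6 stands on the ring and N7 is the terminal atom. C2 has three bonded neighbours on each side of the arrow: two ring carbons and one atom of the group. The formal charges of the left side are gone on the right, where no atom carries one as drawn. The trifluoromethyl group stands next to C2 and takes no part in the bond changes: its three fluorines stay on their carbon, and that carbon stays on its ring carbon. Each ring hydrogen also keeps its place.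

Energies are electronic, at B3LYP-D3(BJ)/def2-SVP in the gas phase, counted from the minimum at the reactant end of the path; how far a bond has come means the share made of its change in Wiberg bond order between the path's two ends. 42.8 kcal/mol up to the saddle point, -18.9 kcal/mol from end to end of the path. The saddle point has C2-C6 at 1.64 Å (bond order 0.67) and C2-N7 at 1.76 Å (bond order 0.47). 59%: so far, on the mean, the two forming and breaking bonds have come at the saddle point; over 195 steps of the class, computed alike, the median is 61%, and the middle eight tenths run from 53% to 62%: this step lies inside that span. Its class beside two others computed alike, in the order of their median reaction energies; each gives that median and the median of how far the bonds have come at the saddle points: a 1,3-dipolar cycloaddition of a nitrile oxide to an alkyne, 118 steps: -76.2 kcal/mol, 18%; this step's class, 195 steps: -19.3 kcal/mol, 61%; a Diels-Alder reaction of an azine with an alkene, 210 steps: -7.0 kcal/mol, 42%. Within 8 points of the median of this step's class: there lie eight of ten or more of its steps, and so much a next step of the class has to allow for. At the more reliable ωB97M-V/def2-TZVP the median reaction energy for the Diels-Alder reaction of an azine with an alkene would be about -13 kcal/mol in place of -7.0 kcal/mol.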